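`CC(C)(C)c1cccc([CH:4]=[O+:3][BH3-:9])c1`

What happens in this step, and how high is its barrier?

Let us begin with the groups on the reacting atoms, reading them straight off the drawing. C4 is a carbon with one hydrogen of its own, joined to a benzene ring. That ring also carries a tert-butyl group, and one ring carbon stands between the carbon bearing C4 and the carbon bearing the tert-butyl group. C4 is double-bonded to O3, and O3 bears a formal positive charge. On the other side of O3 stands B9, which bears a formal negative charge and three hydrogens. One of those three is H9, the hydrogen to watch.

Now set the two sides next to each other: `CC(C)(C)c1cccc([CH:4]=[O+:3][BH3-:9])c1>>CC(C)(C)c1cccc([CH2:4][O:3][BH2:9])c1`.

Take the right-hand side atom by atom. The former H9 now stands on C4, so C4 carries two hydrogens and has four single bonds. B9 keeps two hydrogens and has three bonds. O3 sits between C4 and B9 on both sides of the arrow, and neither O3 nor B9 bears a formal charge on the right. So H9-C4 forms and B9-H9 breaks in the same step, while C4-O3 drops to a single bond. B9 and C4 are both neighbours of O3, so H9 travels from one neighbour of that oxygen to the other. One species goes in and one species comes out, and the ring and the tert-butyl group keep all their bonds as drawn. What remains to ask is how high the saddle point on this path stands.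

No structure was relaxed in a solvent: each number there rests on single points at the gas-phase geometries and is set against the gas phase; energies are electronic, at B3LYP-D3(BJ)/def2-SVP, the barrier counted from the minimum at the reactant end of the path; 0.5 kcal/mol or less counts as about the same.

For the passage of H9 from B9 to C4, the calculation finds a barrier of 16.1 kcal/mol in the gas phase.

Acetonitrile raises the barrier by 3.0 kcal/mol in the conductor-like model and raises it by 3.5 kcal/mol in SMD.

Toluene raises the barrier by 1.7 kcal/mol in the conductor-like model and raises it by 1.6 kcal/mol in SMD.

In the conductor-like model the barrier comes out 1.3 kcal/mol higher in acetonitrile than in toluene.

Charges are IAO charges.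

The named atoms are H9, the hydrogen that starts on boron, C4, the carbon attached to the ring, O3 and B9; at them H9-C4 forms, B9-H9 breaks, C4-O3 drops to a single bond, and B9-O3, drawn single on both sides, also counts among the bonds that change.

The named atoms bear about as much charge, whatever its sign, at the transition state as at the reactant end of the path.

In every 100 steps computed alike whose named atoms bear about as much charge, signs aside, at the transition state, acetonitrile in the conductor-like model lowers the barrier in 46, raises it in 18 and leaves it about the same in 36: this step belongs to the 18 with the higher barrier; in SMD acetonitrile raises this step's barrier.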